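`C[c:5]1[n:2][c:7](N)[c:6](N)[n:1]1N`

Which bonds change in this rearrangement of a substituted imidazole, and how far is the barrier of the step corrected? A methyl group sits on C5, amino groups sit on C6 and C7, and a third amino group sits on the ring nitrogen N1, while the ring nitrogen N2 bears no group. The step is drawn as `C[c:5]1[n:2][c:7](N)[c:6](N)[n:1]1N>>C[C:5]1=[N:2][C:7]1(N)/[C:6](N)=[N:1]/N`. The steps of one class all share one pattern of changing bonds between the same elements; in this step a carbon-carbon bond forms, an aromatic carbon-nitrogen bond breaks, two aromatic carbon-nitrogen bonds become double bonds, an aromatic carbon-carbon bond becomes a single bond and an aromatic carbon-nitrogen bond becomes a single bond; the members are steps that start from one molecule, taken from two public data sets and computed anew. The sorting looks at the changing bonds and at which of them share an atom, at nothing beyond in the molecule; the members hold up to 9 non-hydrogen atoms.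

The reactant is a five-membered imidazole ring with C5 placed between N1 and N2, and with C6 and C7 as the adjacent pair of carbons that complete it. N1-C5 breaks, and the ring opens at that point. C7-C5 forms, a new bond between the two carbons attached to N2. C6-C7 drops to a single bond. C7-N2 drops to a single bond. N1-C6 rises to a double bond. The product holds a three-membered ring with one double bond. Its atoms are C5, N2 and C7. C5 now bears the methyl group and the ring's double bond. C7 is a ring carbon with four single bonds: to C5, to N2, to its amino group and to C6. C6 lies outside the new ring and bears its amino group and the double bond to N1. N1 stands outside the ring as well, between C6 and its amino group.

The two barriers told here count from the minimum at the reactant end of the path; in this class one molecule passes through the saddle point; all at B3LYP-D3(BJ)/def2-SVP in the gas phase, the geometries and harmonic frequencies too. The energy that vibrations keep at absolute zero, the zero-point energy, differs between starting point and saddle point: that difference is added to the electronic barrier. For this step the calculation gives 86.1 kcal/mol in electronic energy and 82.5 kcal/mol with zero-point energy: its correction is -3.6 kcal/mol. 51 of this class's steps give a median correction of -3.8 kcal/mol; their middle four fifths span -4.5 kcal/mol to -3.1 kcal/mol; the step told here lies inside that range. For a further step of the class: its electronic barrier less 3.8 kcal/mol, margin 0.7 kcal/mol: enough in at least four of five counted steps. What the median correction gives here, 82.3 kcal/mol, misses the computed 82.5 kcal/mol by 0.2 kcal/mol: inside the margin.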